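`Fc1c(F)c(F)c(C(c2c(F)c(F)c(F)c(F)c2F)[S@@H+:2][SiH2-:9])c(F)c1F`

The bonds that have to be made and broken are Si9-H2, which forms, and S2-H2, which breaks, in the reaction `Fc1c(F)c(F)c(C(c2c(F)c(F)c(F)c(F)c2F)[S@@H+:2][SiH2-:9])c(F)c1F>>Fc1c(F)c(F)c(C(c2c(F)c(F)c(F)c(F)c2F)[S:2][SiH3:9])c(F)c1F`. The step drawn here, read from left to right, is a shift of a hydrogen from sulfur to silicon in the Lewis adduct of a silylene with a single thiol molecule, the second half of the insertion into the S-H bond, computed in the gas phase. The reactant is that adduct, one molecule drawn with a formal positive charge on S2 and a formal negative charge on Si9, so that it is neutral overall. S2 is three-coordinate: it bears H2, Si9 and a carbon atom. That carbon carries one hydrogen atom and two pentafluorophenyl rings, each a six-membered carbon ring with fluorine on all five remaining positions. Besides S2, Si9 bears two hydrogen atoms, and these are the whole of its substituents in the silylene part. H2 is the single hydrogen on S2. S2 and Si9 are directly bonded, so H2 passes between neighbouring atoms. The drawn reaction has one species on each side, so reactant and product are isomers. In the product, S2 is neutral and two-coordinate, bonded to the carbon atom and to Si9, and Si9 is neutral and bears three hydrogen atoms, the former H2 among them. Geometries from B3LYP-D3(BJ)/def2-SVP; on them electronic energies in the gas phase, barriers from the reactant at its lowest located minimum. From B3LYP/def2-SVP to B3LYP-D3(BJ)/def2-SVP this step's barrier goes from 14.1 kcal/mol to 15.2 kcal/mol: by +1.1 kcal/mol. The median move among 141 steps of its class computed alike is +0.7 kcal/mol; eight of ten moves range from -0.7 kcal/mol to +2.0 kcal/mol: this step lies inside that span. A median move of +0.7 kcal/mol is less than the scatter around it: the allowance counts for more than the median; for a next step computed alike expect the barrier at B3LYP-D3(BJ)/def2-SVP within 1.4 kcal/mol of its barrier at B3LYP/def2-SVP plus the class's median: eight of ten or more of the counted steps lay inside. This step's own barriers, 14.1 kcal/mol at B3LYP/def2-SVP and 15.2 kcal/mol at B3LYP-D3(BJ)/def2-SVP, differ by 1.1 kcal/mol; once the median is added the distance is 0.4 kcal/mol (the sum: 14.8 kcal/mol): within the allowance. This step belongs to the 141 steps counted.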